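Which bonds have to be made and broken in `C[O:1][C@:6](C)(N)[C@@H:2](N)[OH:8]>>C[O:1][C@@H:2](N)[C@:6](C)(N)[OH:8]`, and what does the barrier of this step tell me about a next step of its kind?

This step is classed by the bonds that change in it: two carbon-oxygen bonds form and two carbon-oxygen bonds break; the other members are steps that start from one molecule, taken from two public data sets and computed anew, that share this pattern. Of a structure only the changing bonds, and which of them have an atom in common, decide on membership; 9 non-hydrogen atoms is the largest member's size.

Let us take the drawing slowly. C6-O8 and C2-O1 must form, while C6-O1 and C2-O8 must break. The reactant is one open-chain molecule built on two bonded carbons, C6 and C2, and each of these carbons carries one oxygen. C6 bears a methyl group, an amino group and O1, and O1 carries a second methyl group, which makes it the oxygen of a methoxy group. C2 bears a hydrogen, an amino group and O8, the oxygen of a hydroxyl group. Each of the two carbons has four different substituents, and each is drawn with a defined configuration. At the saddle point the reacting atoms C2, C6, O1 and O8 form a ring of four atoms. In the product, the new bond C2-O1 gives C2 a methoxy group beside its hydrogen and amino group, and the new bond C6-O8 gives C6 a hydroxyl group beside its methyl and amino groups.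

Geometries from B3LYP-D3(BJ)/def2-SVP; on them electronic energies in the gas phase, barriers from the minimum at the reactant end of the path. From B3LYP/def2-SVP to B3LYP-D3(BJ)/def2-SVP this step's barrier goes from 69.0 kcal/mol to 69.2 kcal/mol: by +0.2 kcal/mol. For that change the class's median is -0.3 kcal/mol over 127 steps computed alike; eight of ten lie between -0.6 kcal/mol and 0.0 kcal/mol; this step lies over the upper end of that span. In the median the class hardly moves, by -0.3 kcal/mol: what matters is the allowance; what carries over to a next step computed alike is the barrier at B3LYP/def2-SVP plus the class's median, with an allowance of 0.3 kcal/mol, as an estimate of the barrier at B3LYP-D3(BJ)/def2-SVP: the sum lay that near in eight of ten or more of the steps counted. If nothing is added, this step's barrier at B3LYP/def2-SVP is 0.2 kcal/mol off the one at B3LYP-D3(BJ)/def2-SVP; adding the median gives 68.7 kcal/mol and leaves 0.5 kcal/mol: outside the allowance; on this step the median added makes the miss larger, not smaller. The 127 steps counted include this step.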